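On seeing `C/[N+:1]([CH2-:5])=[CH:4]\c1ccccc1.C[C:2]#[C:9]Br>>C[N:1]1[CH2:5][C:2](C)=[C:9](Br)[C@H:4]1c1ccccc1`, the forecaster thought that a ring of five atoms would close across the triple bond. The step drawn here, read from left to right, is a 1,3-dipolar cycloaddition of an azomethine ylide to an alkyne. Partner A is `[CH2-:5]/[N+:1](C)=[CH:4]/c1ccccc1`, which bears N1, C4 and C5, and partner B is `C[C:2]#[C:9]Br`, which bears C2 and C9.

Start with what the drawing shows. N1 carries a methyl group and stands between C4 and C5. C4 bears the phenyl group, while C5 is a bare methylene end with the formal minus, and the formal plus sits on N1. In partner B, C2 bears a methyl group and C9 bears the bromine. Two bonds form, C4-C9 and C5-C2, and these close the ring. C4-N1 drops to a single bond, and the ring keeps a double bond between C2 and C9.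

The forecaster reasoned that C5 would carry the larger share of the carbanion character. It reasoned that the phenyl group would draw charge away from C4. The forecaster argued that attack at C2 should place negative charge on C9, where the bromine should stabilise it. The forecaster concluded that C5-C2 should lead and that C4-C9 should lag. The C5-C2 distance was therefore expected to be clearly the shorter one at the transition state. The forecaster expected the phenyl group beside the bromine-bearing carbon to stretch C4-C9 further. The forecaster judged that the ylide would be a high-lying dipole. An alkyne with no true activating group should still react, with a little help from the bromine. The step should be strongly exothermic, since pi bonds would be traded for sigma bonds and the charge-separated ylide would be neutralised. The forecaster concluded that the transition state should come early, with both forming bonds still long.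

Now the calculation. The path runs in one stage, through a saddle point with a single imaginary frequency of 230i cm-1. How long are the two new bonds there? At the phenyl-bearing end, the optimised structure has C4-C9 at 2.60 Å at the transition state. The forecast of 2.50 Å for C4-C9 came out 0.10 Å too short, which counts as a hit. The methylene end comes next, with C5-C2 at 2.57 Å. The forecast of 2.15 Å for C5-C2 came out 0.42 Å too short. In the finished ring, the same two bonds stand at C4-C9 at 1.51 Å at the product end of the path and C5-C2 at 1.51 Å.

By bond order is meant the Wiberg bond order in the IAO basis, by charge the IAO charge, at B3LYP-D3(BJ)/def2-SVP. How far have the new bonds come at the saddle point? Here C4-C9 stands at 15% of its change in bond order at the transition state, and C5-C2 stands at 16% of its change in bond order. Put as one figure, the two forming bonds have made 15% of their change in bond order on average. The blind forecast that the transition state would be early holds: this is an early transition state. And how do the two ends compare? At the transition state, C5-C2 and C4-C9 are about equally far along, with a synchronicity of 0.95 at the transition state. In the motion across the saddle point, C4-C9 makes up 52% of the stretching of the two forming bonds in the imaginary mode, and C5-C2 makes up 48% of the stretching of the two forming bonds in the imaginary mode. Among the bonds already present, the structure has C9-C2 with a bond order of 2.59 at the transition state, along with C4-N1 with a bond order of 1.30 and C5-N1 with a bond order of 1.36.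

What passes between the two molecules? Partner A has given up 0.14 e of charge at the transition state, and partner B has taken up 0.14 e of charge at the transition state. Turning to their orbitals, the gap from the HOMO of partner A to the LUMO of partner B at B3LYP-D3(BJ)/def2-SVP, 4.6 eV, is smaller than the gap from the HOMO of partner B to the LUMO of partner A at B3LYP-D3(BJ)/def2-SVP, 5.8 eV.

Now the energies. Unless the sentence names something else, read every energy as electronic energy at ωB97M-V/def2-TZVP on geometries from B3LYP-D3(BJ)/def2-SVP in the gas phase and every barrier as measured from the separated molecules. What does it cost to bend the two molecules into shape? The electronic distortion energy of partner B at B3LYP-D3(BJ)/def2-SVP in the gas phase, 7.8 kcal/mol, is larger than that of partner A, 2.9 kcal/mol. Against that cost stands an electronic interaction energy of -12.7 kcal/mol between the two distorted partners at the transition state at B3LYP-D3(BJ)/def2-SVP in the gas phase. Across the whole step, the calculation gives a -95.7 kcal/mol reaction energy at ωB97M-V/def2-TZVP//B3LYP-D3(BJ)/def2-SVP in the gas phase, in electronic energy, between the separate, relaxed molecules of the two sides.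

That leaves the height of the saddle point, which comes in two forms. One is a barrier of 4.6 kcal/mol at ωB97M-V/def2-TZVP//B3LYP-D3(BJ)/def2-SVP in the gas phase, in electronic energy, above the complex of the two partners. The other is a barrier of -0.2 kcal/mol at ωB97M-V/def2-TZVP//B3LYP-D3(BJ)/def2-SVP in the gas phase, in electronic energy, above the separated molecules. The blind forecast of 13.0 kcal/mol for the barrier in electronic energy above the separated molecules at ωB97M-V/def2-TZVP//B3LYP-D3(BJ)/def2-SVP in the gas phase came out 13.2 kcal/mol too high. The minus sign means that the saddle point lies below the separated molecules, which first bind to a complex 4.8 kcal/mol below them.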